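Let us put the step on the board before anything else: `C(N[C@@H]1C[C@H](CN2CCC(CC2)c2ccc(cc2)OC)CC1)(/[CH:2]=[CH:8]/c1cc(cc(Cl)c1)Cl)=O.[CH:7]1[CH:9]=[CH:4]C[CH:6]=1>>[C@@H]1(C[C@H](CC1)NC(=O)[C@@H:2]1[C@@H:4]2C[C@H:6]([C@H:8]1c1cc(cc(Cl)c1)Cl)[CH:7]=[CH:9]2)CN1CCC(c2ccc(cc2)OC)CC1`.

On seeing these structures, the forecaster judged the alkene only moderately activated. The forecaster was given the structures, the changing bonds, the method and what was asked, and no number. The forecaster reasoned that a secondary amide would be a poorer acceptor than an ester or a ketone because nitrogen donation would reduce the pull of the carbonyl group. It reasoned that the aryl ring on C8 would lose part of its conjugation at the transition state and would make bonding at C8 harder. It thought the two chlorine atoms would make that ring slightly electron-poor. The forecaster judged the piperidine, the cyclopentane and the anisyl portion too remote from the reacting atoms to count for much. The forecaster concluded that such an alkene should react more slowly than a simple acrylamide. It guessed a barrier on that reasoning.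

The two new bonds came next. The forecaster expected the two substituents to pull in opposite directions. It reasoned that the amide alone would favour early bonding at C8 and leave enolate-like character on C2. It argued that the amide would be a weak polarizer, while the aryl group should stabilise developing character at C8 and slow bonding there. The forecaster concluded that bonding at C2 should keep pace and could run slightly ahead of bonding at C8. It expected C2-C4 to be slightly shorter than C8-C6 at the transition state.

Now we read the drawing ourselves. The amide carbonyl stands on C2 and the dichlorophenyl ring on C8. The cyclopentadiene is a five-membered ring. Between the two sides of the arrow, C8-C6 forms and C2-C4 forms, C2-C8 becomes single, C6-C7 and C9-C4 each drop to a single bond, and C7-C9 turns into a double bond.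

The reaction is a Diels-Alder reaction.

We turn to the calculation, and we agree on one convention at the board: the measure is gas-phase electronic energy, from the complex of the two partners. The energies and structures were computed with OrbMol v2 (a neural network potential). The potential stands in for ωB97M-V/def2-TZVPD. A small network trained on like steps at the potential's target DFT level corrected geometries and energies alike.

For the height of this step we have a 19.3 kcal/mol barrier. The blind forecast of 24.0 kcal/mol for the barrier ended up 4.7 kcal/mol too high. Setting the product beside the reactants, we write down a -21.3 kcal/mol reaction energy, from the first minimum to the last. Just one starting arrangement and conformer of the partners was followed.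

Now the bonds, with a word on what we quote: GFN2-xTB supplied both the charges and the Wiberg bond orders. The saddle point shows C8-C6 with a bond order of 0.31 at the saddle point and C2-C4 with a bond order of 0.33. In the old alkene we find C2-C8 with a bond order of 1.43. Among the diene carbons we read C6-C7 with a bond order of 1.46, C7-C9 with a bond order of 1.41 and C9-C4 with a bond order of 1.45.

Last come the distances. For reference, the product has C8-C6 at 1.57 Å at the end of the path and C2-C4 at 1.57 Å at the product end. At the transition state we measure off C8-C6 at 2.20 Å at the saddle. The forecast of 2.28 Å for C8-C6 turned out 0.08 Å too long. The other new bond appears as C2-C4 at 2.20 Å at the transition state. The guess of 2.20 Å for C2-C4 was right to the printed digit. The carbonyl group on the alkene lies away from the diene (exo), and the other approach is not told here.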